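In `[cH:3]1[cH:1][n:8][n:9][cH:11][n:10]1.CS/[CH:7]=[CH:6]/C>>CS[C@H:7]1[C@@H:1]2[CH:3]=[N:10][C@@H:11]([N:9]=[N:8]2)[C@@H:6]1C`, the bonds to be made are C1-C7 and C11-C6, and the drawing shows none broken outright. The step drawn here, read from left to right, is a Diels-Alder reaction of an azine with an alkene. C1 and C11 are opposite atoms of the six-membered ring, and C7 carries the methylthio group while C6 carries the methyl group. Reading the two sides as a bench chemist, I see C7-C6 drop to a single bond. N8-N9 rises to a double bond, and C3-N10 rises to a double bond as well. C1-N8, N9-C11, C3-C1 and C11-N10 each drop to a single bond. C1 and C11 end up joined by three bridges of two atoms each: C3-N10, N8-N9 and C7-C6.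

The saddle point and the minima on both sides were optimised at B3LYP-D3(BJ)/def2-SVP, and every other level here is a single point on those structures. Two plain questions remain before anyone plans around this step. How high is the barrier? And what number does each of the other levels give for it? Barriers are counted from the separated molecules; unless something else is named they are given in electronic energy, in the gas phase, at B3LYP-D3(BJ)/def2-SVP. At the level of the optimisation, the calculation arrives at a barrier above the separated molecules, in electronic energy at B3LYP-D3(BJ)/def2-SVP in the gas phase that comes to 17.8 kcal/mol. The whole step comes with a -13.4 kcal/mol reaction energy between the separate, relaxed molecules of the two sides, in electronic energy at B3LYP-D3(BJ)/def2-SVP in the gas phase.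

The first single point brings a barrier above the separated molecules, in electronic energy at M06-2X/6-31G(d)//B3LYP-D3(BJ)/def2-SVP in the gas phase that comes to 18.2 kcal/mol. Beside it stands a -19.4 kcal/mol reaction energy between the separate, relaxed molecules of the two sides, in electronic energy at M06-2X/6-31G(d)//B3LYP-D3(BJ)/def2-SVP in the gas phase. Set against the starting level, in electronic energy in the gas phase, the change from B3LYP-D3(BJ)/def2-SVP to M06-2X/6-31G(d)//B3LYP-D3(BJ)/def2-SVP moves the barrier, counted from the separated molecules, by 0.4 kcal/mol, which counts as about the same.

Two levels come next that share one functional and differ in basis set. The first of the pair yields a barrier above the separated molecules, in electronic energy at PBE0-D3(BJ)/def2-SVP//B3LYP-D3(BJ)/def2-SVP in the gas phase that comes to 14.2 kcal/mol. For the overall step it has a -22.4 kcal/mol reaction energy between the separate, relaxed molecules of the two sides, in electronic energy at PBE0-D3(BJ)/def2-SVP//B3LYP-D3(BJ)/def2-SVP in the gas phase. In electronic energy in the gas phase, the change from B3LYP-D3(BJ)/def2-SVP to PBE0-D3(BJ)/def2-SVP//B3LYP-D3(BJ)/def2-SVP lowers the barrier, counted from the separated molecules, by 3.6 kcal/mol. Its partner yields a barrier above the separated molecules, in electronic energy at PBE0-D3(BJ)/def2-TZVP//B3LYP-D3(BJ)/def2-SVP in the gas phase that comes to 17.8 kcal/mol. The overall step there carries a -17.6 kcal/mol reaction energy between the separate, relaxed molecules of the two sides, in electronic energy at PBE0-D3(BJ)/def2-TZVP//B3LYP-D3(BJ)/def2-SVP in the gas phase. In electronic energy in the gas phase, the change from B3LYP-D3(BJ)/def2-SVP to PBE0-D3(BJ)/def2-TZVP//B3LYP-D3(BJ)/def2-SVP moves the barrier, counted from the separated molecules, by 0.0 kcal/mol, which counts as about the same.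

A final pair again shares one functional across two basis sets. Its first member comes out with a barrier above the separated molecules, in electronic energy at ωB97X-D/6-311+G(d,p)//B3LYP-D3(BJ)/def2-SVP in the gas phase that comes to 22.2 kcal/mol. The two sides of the reaction are separated by a -16.6 kcal/mol reaction energy between the separate, relaxed molecules of the two sides, in electronic energy at ωB97X-D/6-311+G(d,p)//B3LYP-D3(BJ)/def2-SVP in the gas phase. In electronic energy in the gas phase, the change from B3LYP-D3(BJ)/def2-SVP to ωB97X-D/6-311+G(d,p)//B3LYP-D3(BJ)/def2-SVP raises the barrier, counted from the separated molecules, by 4.4 kcal/mol. The second member comes out with a barrier above the separated molecules, in electronic energy at ωB97X-D/def2-TZVP//B3LYP-D3(BJ)/def2-SVP in the gas phase that comes to 25.2 kcal/mol. For the two sides it has a -13.0 kcal/mol reaction energy between the separate, relaxed molecules of the two sides, in electronic energy at ωB97X-D/def2-TZVP//B3LYP-D3(BJ)/def2-SVP in the gas phase. In electronic energy in the gas phase, the change from B3LYP-D3(BJ)/def2-SVP to ωB97X-D/def2-TZVP//B3LYP-D3(BJ)/def2-SVP raises the barrier, counted from the separated molecules, by 7.4 kcal/mol.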